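What exactly is drawn has to be settled before anything else: `C[C@@H]1C[C@H](O)C=C2C(=O)C=C[C@@H](C(C)(C)[OH:7])[C@]21C.Cn1cc[n+:9]([C:8](C)=O)c1.CC(=O)[O-:5]>>C[C@@H]1C[C@H](O)C=C2C(=O)C=C[C@@H](C(C)(C)[O:7][C:8](C)=O)[C@]21C.CC(=O)[OH:5].Cn1cc[n:9]c1`. On the left stand three species. The substrate holds a tertiary alcohol, its oxygen O7 bonded to H7 and to a carbon that bears two methyl groups. The acetyl methylimidazolium carries a positive formal charge, and its acetyl carbon C8 is bonded to the ring nitrogen N9. The acetate carries a negative formal charge on O5. On the right, the O7-C8 bond forms and the H7-O5 bond forms, while the C8-N9 bond breaks and the O7-H7 bond breaks. In kind, the step is an acyl transfer from an acyl imidazolium ion to an alcohol, with a carboxylate taking the proton.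

What could be reasoned from these drawings alone? The forecaster saw the structures, the bonds that change, the method and the questions, but no number. The forecaster expected acetate to sit tightly against the cation in the gas phase. It reasoned that the barrier would come largely from reorganising this ion pair and bringing the oxygen to the carbonyl carbon. The forecaster thought that the two methyl groups would hinder approach to C8 and that they would raise the barrier. The forecaster judged that the acetyl imidazolium would be an extremely strong electrophile and that acetate would be a strong base in the gas phase. The forecaster inferred its barrier from that balance. It reasoned that the imidazole would be an excellent leaving group, and it expected the C8-N9 bond to be clearly stretched at the transition state. The forecaster expected proton transfer to be well advanced there because the alcohol oxygen would become much more acidic as it bonds to C8 and the acetate would need to neutralise the developing positive charge. The forecaster pictured the proton as lying somewhat closer to O7 or near the midpoint.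

What has to be known now is how high the step stands. A neural network potential named OrbMol v2 yielded structures and energies. The potential imitates ωB97M-V/def2-TZVPD. Each electronic energy includes a correction from a small network trained on like steps at the potential's target DFT level. Gas-phase electronic energy is meant, measured from the starting minimum; at the reactant end the molecules lie together as a single complex.

How high, then? The calculation shows a barrier that comes to 12.5 kcal/mol, and the blind guess of 14.0 kcal/mol for the barrier lies 1.5 kcal/mol over the calculated value. And the balance between the two sides? The step comes with an energy change of -23.7 kcal/mol from one end of the path to the other, with the products together as one complex. Just one starting conformer and arrangement of the partners was followed.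

What do the bonds look like at the transition state? GFN2-xTB yielded the bond orders, of Wiberg's kind.

How close do O7 and C8 stand? Here the optimised structure has O7-C8 measuring 1.89 Å at the saddle, with a bond order of 0.40 for O7-C8. For comparison, the finished ester has an O7-C8 separation of 1.34 Å at the product end of the path.

What of the bond to the ring nitrogen? Two lengths are needed to judge it: C8-N9 measuring 1.45 Å at the path's start and C8-N9 measuring 1.52 Å in the transition state. The forecast of 1.75 Å for C8-N9 is 0.23 Å longer than the calculated value. Beside those lengths, the computed structure has a bond order of 0.82 for C8-N9.

Where does the proton stand relative to the acetate oxygen? The saddle point shows H7-O5 of length 1.16 Å at the saddle point, with a bond order of 0.49 for H7-O5. The acetic acid formed has H7-O5 at 1.01 Å at the path's product end.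

One question remains: what of the alcohol's own bond to the proton? At the saddle point the answer begins with a bond order of 0.34 for O7-H7 in the transition state. The lengths complete it, with O7-H7 measuring 0.99 Å at the path's start and O7-H7 measuring 1.27 Å at the saddle. The guess of 1.20 Å for O7-H7 is 0.07 Å shorter than the calculated value. The electronic energies contain no zero-point energy, while a hydrogen moves in this step. A hydrogen bond that is not drawn joins the former H7 to N9 at the end. At the end of this path the imidazole has left the carbon; a shallow tetrahedral adduct on the way is not ruled out at the reference level.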